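`[H]/N=C(/C)[N:9](C)[CH2:4][CH3:3]`

Which bonds have to be made and broken between C3, C4, H4 and N9 can be read from the labelled reaction `[H]/N=C(/C)[N:9](C)[CH2:4][CH3:3]>>[H]/N=C(C)\[N+:9](C)=[C-:4]\[H].[CH4:3]`. In this step, as in every member of its class, a carbon-hydrogen bond forms, a carbon-carbon bond breaks, a carbon-hydrogen bond breaks and a carbon-nitrogen single bond becomes a double bond; the members are steps that start from one molecule, all from two public data sets and recomputed here. For the class it counts which bonds change and which of them share an atom, nothing else in the molecule; no member has more than 10 non-hydrogen atoms. The reactant `[H]/N=C(/C)[N:9](C)[CH2:4][CH3:3]` is an amidine. Its amidine carbon carries a methyl group, a double bond to a nitrogen that bears one hydrogen, and a single bond to N9. N9 bears a methyl group and an ethyl group, whose methylene carbon is C4 and whose methyl carbon is C3. C4 therefore holds H4, a second hydrogen, C3 and N9. C3-H4 forms, while C4-H4 and C4-C3 break in the same step. H4 moves from C4 to C3, and C3 departs with it as methane, `[CH4:3]`. At the saddle point C3, C4 and H4 form a ring of three atoms, and N9 lies outside it. C4-N9 rises to a double bond. In the other product, `[H]/[C-:4]=[N+:9](C)/C(C)=N\[H]`, C4 now bears one hydrogen and a formal negative charge, and N9 bears a formal positive charge. The geometries come from B3LYP-D3(BJ)/def2-SVP; the barriers, electronic energies in the gas phase, count from the minimum at the reactant end of the path. Between M06-2X/def2-TZVP and ωB97M-V/def2-TZVP this step's barrier moves by -0.7 kcal/mol: from 84.2 kcal/mol to 83.5 kcal/mol. Among the 94 steps of its class computed alike the median move is -0.3 kcal/mol; between -1.1 kcal/mol and +1.1 kcal/mol lie eight of ten: this step lies inside that span. A small median move, -0.3 kcal/mol: the allowance is what to mind; what carries over to a next step computed alike is the barrier at M06-2X/def2-TZVP plus the class's median, with an allowance of 1.4 kcal/mol, as an estimate of the barrier at ωB97M-V/def2-TZVP: of the steps counted, eight of ten or more bear that out. With nothing added this step's barrier at M06-2X/def2-TZVP lies 0.7 kcal/mol from the one at ωB97M-V/def2-TZVP; the class's median brings it to 83.9 kcal/mol, which is 0.4 kcal/mol off: within the allowance. This step is itself among the 94 steps counted.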